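Start with what the drawing settles: `O=C(C(F)(F)F)/[CH:7]=[CH:5]/COC/[CH:3]=[CH:9]/[CH:1]=[CH2:4]>>O=C(C(F)(F)F)[C@H:7]1[CH2:4][CH:1]=[CH:9][C@H:3]2COC[C@@H:5]21`. C7 carries a carbonyl group that bears a trifluoromethyl group. Its double-bond partner C5 carries a methylene group, joined through an ether oxygen to a second methylene group on C3. From C3 runs a chain of four carbons, C3, C9, C1 and C4, with C3-C9 and C4-C1 drawn double and a terminal methylene at C4.

What must change? C4-C7 forms and C3-C5 forms. C1-C9 rises to a double bond. C4-C1 drops to a single bond, C9-C3 drops to a single bond and C7-C5 drops to a single bond. In the product, a five-membered ring holds the oxygen and a six-membered ring holds only carbon. The step drawn here, read from left to right, is an intramolecular Diels-Alder reaction.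

A barrier is a barrier at some level. Which level produced the structures? The saddle point and the minima on both sides were optimised at B3LYP-D3(BJ)/def2-SVP in the gas phase, and every other level named here is a single point on those structures. At the saddle point the two rings meet at a reacting carbon-carbon bond, and the ring fusion is trans. Two questions stay open: how high is the barrier, and how far does the number differ from level to level?

Energies are given in electronic energy at B3LYP-D3(BJ)/def2-SVP in the gas phase and a barrier is counted from the reactant at its lowest located minimum, unless something else is named.

What stands between the reactant and the saddle point at the level of the structures? The calculation has a 15.4 kcal/mol barrier above the reactant at its lowest located minimum, in electronic energy at B3LYP-D3(BJ)/def2-SVP in the gas phase.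

And at the other levels? The single points open with a 22.4 kcal/mol barrier above the reactant at its lowest located minimum, in electronic energy at B3LYP/6-31G(d)//B3LYP-D3(BJ)/def2-SVP in the gas phase. Next comes a 14.6 kcal/mol barrier above the reactant at its lowest located minimum, in electronic energy at B3LYP-D3(BJ)/6-31G(d)//B3LYP-D3(BJ)/def2-SVP in the gas phase. The third single point yields a 12.6 kcal/mol barrier above the reactant at its lowest located minimum, in electronic energy at PBE0-D3(BJ)/def2-SVP//B3LYP-D3(BJ)/def2-SVP in the gas phase. The fourth brings an 18.0 kcal/mol barrier above the reactant at its lowest located minimum, in electronic energy at ωB97X-D/def2-SVP//B3LYP-D3(BJ)/def2-SVP in the gas phase. The series closes with an 18.2 kcal/mol barrier above the reactant at its lowest located minimum, in electronic energy at M06-2X/6-311+G(d,p)//B3LYP-D3(BJ)/def2-SVP in the gas phase.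

What separates the two ends of the path? For the level of the structures, the computed answer is a reaction energy of -28.3 kcal/mol between the reactant and the product, each at its lowest located minimum, in electronic energy at B3LYP-D3(BJ)/def2-SVP in the gas phase. In the same sequence, the single points begin with a reaction energy of -21.8 kcal/mol between the reactant and the product, each at its lowest located minimum, in electronic energy at B3LYP/6-31G(d)//B3LYP-D3(BJ)/def2-SVP in the gas phase. Next stands a reaction energy of -28.4 kcal/mol between the reactant and the product, each at its lowest located minimum, in electronic energy at B3LYP-D3(BJ)/6-31G(d)//B3LYP-D3(BJ)/def2-SVP in the gas phase. The third entry is a reaction energy of -38.9 kcal/mol between the reactant and the product, each at its lowest located minimum, in electronic energy at PBE0-D3(BJ)/def2-SVP//B3LYP-D3(BJ)/def2-SVP in the gas phase. The fourth is a reaction energy of -37.4 kcal/mol between the reactant and the product, each at its lowest located minimum, in electronic energy at ωB97X-D/def2-SVP//B3LYP-D3(BJ)/def2-SVP in the gas phase. The series ends with a reaction energy of -31.1 kcal/mol between the reactant and the product, each at its lowest located minimum, in electronic energy at M06-2X/6-311+G(d,p)//B3LYP-D3(BJ)/def2-SVP in the gas phase.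

How large is each difference in the barrier, taken one level at a time? Set against B3LYP-D3(BJ)/def2-SVP, B3LYP/6-31G(d)//B3LYP-D3(BJ)/def2-SVP raises the barrier, counted from the reactant at its lowest located minimum, by 7.0 kcal/mol; both barriers are in electronic energy in the gas phase. For the next level, set against B3LYP-D3(BJ)/def2-SVP, B3LYP-D3(BJ)/6-31G(d)//B3LYP-D3(BJ)/def2-SVP moves the barrier, counted from the reactant at its lowest located minimum, by 0.8 kcal/mol: the two values count as about the same; both barriers are in electronic energy in the gas phase. For the third, set against B3LYP-D3(BJ)/def2-SVP, PBE0-D3(BJ)/def2-SVP//B3LYP-D3(BJ)/def2-SVP lowers the barrier, counted from the reactant at its lowest located minimum, by 2.8 kcal/mol; both barriers are in electronic energy in the gas phase. For the fourth, set against B3LYP-D3(BJ)/def2-SVP, ωB97X-D/def2-SVP//B3LYP-D3(BJ)/def2-SVP raises the barrier, counted from the reactant at its lowest located minimum, by 2.6 kcal/mol; both barriers are in electronic energy in the gas phase. To close the series, set against B3LYP-D3(BJ)/def2-SVP, M06-2X/6-311+G(d,p)//B3LYP-D3(BJ)/def2-SVP raises the barrier, counted from the reactant at its lowest located minimum, by 2.8 kcal/mol; both barriers are in electronic energy in the gas phase.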